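Which bonds have to be made and broken when the two molecules of the step `[Cl:7][C:9][Cl:5].C[C:6]#[C:4]C=O>>C[C:6]1=[C:4](C=O)[C@@:9]1([Cl:7])[Cl:5]` combine?

As drawn, from left to right, this step is an addition of a singlet carbene to an alkyne (a cyclopropene forms).

Two bonds have to be made, C9-C6 and C9-C4, and as drawn no bond breaks. C6-C4, the triple bond of the alkyne, drops to a double bond. The left side holds two molecules. The carbene `[Cl:7][C:9][Cl:5]` has a single carbon, C9, which bears the two chlorine atoms Cl7 and Cl5. The alkyne `C[C:6]#[C:4]C=O` is a chain of four carbons, with C6 and C4 as the carbons of its triple bond. C6 carries a methyl group and C4 carries a formyl group. The two ends of the triple bond thus bear different groups, so C9-C6 and C9-C4 are different bonds. The right side holds one molecule, `C[C:6]1=[C:4](C=O)[C:9]1([Cl:7])[Cl:5]`. This product contains a three-membered ring. Both new bonds start from C9, so each of C6 and C4 receives one new bond. The carbene carbon C9 has two bonds on the left side and four on the right.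

The two reaction energies told here are taken between the separate, relaxed molecules of the two sides, as the product side's energy less the reactant side's; throughout this class two molecules become one; geometries, harmonic frequencies and energies are all computed at B3LYP-D3(BJ)/def2-SVP in the gas phase. This step has an electronic reaction energy of -70.4 kcal/mol; with zero-point energy it stands at -66.8 kcal/mol: a correction of +3.6 kcal/mol. The correction is a change in zero-point energy, the energy that every vibration keeps even at absolute zero: one molecule made from two has more vibrations than the two had together. Taking every class together, over 22,029 computed steps in which two molecules become one, none larger than 28 non-hydrogen atoms, the correction has a median of +4.5 kcal/mol, and four in five lie between +3.4 kcal/mol and +5.6 kcal/mol; so a step of no known class is estimated by its electronic reaction energy plus 4.5 kcal/mol, with 1.1 kcal/mol as the margin. That count is mostly of cycloadditions, though, and a whole class of any kind can lie outside its margin. Narrowed to this class (239 counted steps) the median correction is +3.7 kcal/mol and four in five fall between +3.4 kcal/mol and +3.9 kcal/mol; the step told here stands inside that range. The reaction energy with zero-point energy of a further step of this class is estimated by its electronic reaction energy plus 3.7 kcal/mol, the margin being 0.3 kcal/mol, as far as that range reaches from the median; what the margin covers is the correction's spread, not the error of a reaction energy. On this step, by the count of molecules alone, -70.4 kcal/mol plus 4.5 kcal/mol gives -65.9 kcal/mol, 0.9 kcal/mol from the computed -66.8 kcal/mol: inside the count's margin of 1.1 kcal/mol. With the class's median instead, -70.4 kcal/mol plus 3.7 kcal/mol makes -66.7 kcal/mol, 0.1 kcal/mol away from the computed -66.8 kcal/mol, inside the class's margin of 0.3 kcal/mol; on this step the class's rule is the closer of the two.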